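`CC(=O)[C:1]#[N+:7][S-:5].C1CC[C:8](=[O:2])C1`

The carbon C1 of the nitrile sulfide carries an acetyl group, whose carbonyl carbon is bonded directly to it. C1 is joined by a triple bond to N7, which bears a formal positive charge, and N7 is joined to S5, the terminal atom, which bears a formal negative charge. The second partner is cyclopentanone, a ring of five carbon atoms. Its carbonyl carbon C8 carries O2 by a double bond and stands between two methylene groups of the ring. O2 is terminal, with nothing else attached to it. The step as drawn is `CC(=O)[C:1]#[N+:7][S-:5].C1CC[C:8](=[O:2])C1>>CC(=O)[C:1]1=[N:7][S:5][O:2][C:8]12CCCC2`. As drawn, from left to right, this step is a 1,3-dipolar cycloaddition of a nitrile sulfide to a carbonyl group. This way round is computed here as a rival to the other one; whether partners of these two kinds take it in an experiment is not said here. In the drawing, C1-C8 forms and S5-O2 forms, so a new ring closes through C1, N7, S5, O2 and C8. C8-O2 drops to a single bond. C1-N7 is drawn as a triple bond on the left and as a double bond on the right. On the right, C8 belongs to both rings, the cyclopentane ring and the new one, and the acetyl group stands on C1 on both sides of the arrow. The two new bonds join opposite ends of the chain of C1, N7 and S5 to the two atoms of the carbonyl group: C1 pairs with C8, and S5 pairs with O2. Energies and bond orders now enter. Barriers are counted from the complex of the two partners; unless something else is named they are given in electronic energy, in the gas phase, at B3LYP-D3(BJ)/def2-SVP. The bond orders are of Wiberg's kind, in the IAO basis. The bonds to look at are C1-C8 and S5-O2, and at 25% of the stretch of the path in which the bonds change the electronic energy at B3LYP-D3(BJ)/def2-SVP in the gas phase is 25.2 kcal/mol above the complex of the two partners, with C1-C8 at 2.23 Å (bond order 0.18), S5-O2 at 2.58 Å (0.11). Where does the transition state lie? The transition state lies at 42% of the stretch of the path in which the bonds change. How high is it? The calculation finds a 28.6 kcal/mol barrier in electronic energy above the complex of the two partners at B3LYP-D3(BJ)/def2-SVP in the gas phase and a 31.1 kcal/mol barrier in electronic energy above the complex of the two partners at ωB97M-V/def2-TZVP//B3LYP-D3(BJ)/def2-SVP in the gas phase. How far have the two forming bonds come at that saddle point? The two forming bonds have made 37% of their change in bond order at the transition state, on average: by that measure (under 40% early, over 60% late) it is early; where it lies on the way, in per cent of the stretch, is another measure. Along the path the bonds change in one stage. Again the bonds to look at are C1-C8 and S5-O2: at 97% of the stretch of the path in which the bonds change the electronic energy at B3LYP-D3(BJ)/def2-SVP in the gas phase is 3.6 kcal/mol above the complex of the two partners, with C1-C8 at 1.55 Å (bond order 0.95), S5-O2 at 1.94 Å (0.77). At 97% of that stretch the path is not yet at its end: the energy there lies 10.1 kcal/mol above the minimum at the product end of the path. The step has a -6.5 kcal/mol reaction energy in electronic energy between the minima at the two ends of the path at B3LYP-D3(BJ)/def2-SVP in the gas phase. This step's reaction energy is better taken from ωB97M-V/def2-TZVP, which on the same geometries gives -20.5 kcal/mol.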